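Which bonds form and which break? `C1=[N:1][C@H:6]2C[C@H]2O1>>C1=[O+][C@@H]2C[C-:6]2[NH:1]1` is the first reaction, and two bonds change in it. N1-H6 forms. C6-H6 breaks. One hydrogen atom, H6, leaves a carbon and ends on the nitrogen that is bonded to that carbon.

`O[c:5]1[cH:4]o[nH:12][c:11]1=[O:9]>>O[C:5]([CH:4]1O[NH:12]1)=[C:11]=[O:9]` is the second reaction, and here too one bond forms and one bond breaks. N12-C4 forms. N12-C11 breaks. The nitrogen N12 lets go of one ring carbon and takes hold of another, and it keeps its own hydrogen on both sides of the arrow.

The reactant of the first reaction, `C1=[N:1][C@H:6]2C[C@H]2O1`, is made of two fused rings. One ring has five atoms, the other has three, and they share one carbon-carbon bond. The ring of five holds a nitrogen, an oxygen and three carbons. Between the nitrogen and the oxygen stands a carbon with one hydrogen, drawn with a double bond to the nitrogen. The ring of three is all carbon: the two shared carbons and a methylene group. C6 is one of the two shared carbons. It is bonded to N1, to H6, to the methylene carbon and to the other shared carbon, which bears the ring oxygen. No atom of this molecule carries a formal charge.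

The product, `C1=[O+][C@@H]2C[C-:6]2[NH:1]1`, keeps both rings, and every ring atom has the same ring neighbours. What is new lies at three places. N1 now bears the former H6. C6 is left with three bonds and is drawn with a negative formal charge. The carbon between the two heteroatoms is now drawn with its double bond to the oxygen, and the oxygen carries a positive formal charge. Two formal charges stand in the product where the reactant had none.

The reactant of the second reaction, `O[c:5]1[cH:4]o[nH:12][c:11]1=[O:9]`, is a single ring. It has five atoms: three carbons, an oxygen and a nitrogen, with the oxygen and the nitrogen bonded to each other. C11 carries the oxygen O9 outside the ring by a double bond, and its ring neighbours are N12 and C5. C5 bears a hydroxyl group. C4 bears a hydrogen and is bonded to the ring oxygen. N12 bears a hydrogen and stands between the ring oxygen and C11.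

In the product, `O[C:5]([CH:4]1O[NH:12]1)=[C:11]=[O:9]`, the ring of five is gone. A ring of three atoms stands in its place: a carbon, the oxygen and the nitrogen. C4 is that carbon and N12 is that nitrogen, still with its hydrogen. C11 has two neighbours left, C5 and O9, and a double bond is drawn to each of them. C11-C5 rises to a double bond, and C5-C4 drops to a single bond. C5 still bears the hydroxyl group and now links the small ring to the chain of two double bonds. Neither side of this reaction carries a formal charge.

The two reactions are alike in several things that the drawings show. Each starts from a ring of five atoms with a nitrogen and an oxygen in it. In each, one bond forms and one breaks, and the new bond ends at the nitrogen.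

They part in several things too. The hydrogen shift leaves its ring skeleton as it was; the ring rearrangement opens one ring and closes another. The hydrogen shift ends with two formal charges; the ring rearrangement ends with none. In the ring rearrangement every hydrogen stays on the atom that bore it at the start.

Read off the two lists of bonds, one or more of the bonds that form or break in the first reaction end at a hydrogen atom, in the second reaction none does; both start from one molecule and end as one.

Each barrier is counted from the minimum at the reactant end of the path; all stand at ωB97M-V/def2-TZVP on geometries from B3LYP-D3(BJ)/def2-SVP in the gas phase. Zero-point and thermal terms come from a frequency calculation at B3LYP-D3(BJ)/def2-SVP, at 298.15 K.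

From electronic energy to free energy, the first reaction's barrier in kcal/mol reads 92.7 (electronic energy), 88.2 (zero-point energy added), 88.3 (enthalpy), 88.1 (free energy, harmonic, 1 atm), 88.0 (free energy, low modes after Grimme, 1 M). For the second reaction, in kcal/mol: 92.5 in electronic energy, 88.9 with zero-point energy, 89.2 as an enthalpy, 88.5 as a free energy (harmonic, 1 atm), 88.5 as a free energy (low modes after Grimme, 1 M).

From 1 atm to 1 M neither free-energy barrier moves: in each reaction one species becomes one saddle point. The low modes' treatment after Grimme moves the first reaction's barrier by about 0.0 and the second's by about 0.0 kcal/mol in the last step, apart from the standard state.

Set the hydrogen shift beside the ring rearrangement: the first reaction's barrier less the second's is +0.2 kcal/mol in electronic energy and -0.5 kcal/mol in free energy (low modes after Grimme, 1 M): the gap moves by no more than 1.0 kcal/mol.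

For the shift of H6 from carbon to nitrogen, the first reaction's zero-point step, -4.5 kcal/mol, lies between the first and the last tenth of the 624 reactions from one molecule, where a hydrogen goes from carbon to nitrogen: median -3.9, first and last tenth -4.9 and -3.1 kcal/mol. In the rearrangement that carries N12 from one ring carbon to another, -3.6 kcal/mol is the second reaction's zero-point step; the 2,894 reactions from one molecule with no hydrogen among the atoms whose bonds form or break, whose changing bonds close a ring of four, have a median of -1.9, with the first tenth at -3.3 and the last at -0.8 kcal/mol: it lies below the first.

Hydrogen shift and ring rearrangement side by side: zero-point energy shifts the first reaction's barrier by -4.5 and the second reaction's by -3.6 kcal/mol; 0.9 kcal/mol lies between the two steps, and the lower one is the first reaction's. Counted off the drawings, the fused rings bear five bonds to hydrogen and the single ring bears three; above 2,500 cm-1 the first reaction has five modes in the reactant and four at the saddle point, the second three and three; in both the first count equals the number of bonds to hydrogen atoms; in the first reaction one bond to hydrogen breaks, C6-H6, and one such mode is missing at the saddle point; in the second reaction none breaks and none is missing. The calculation then splits each molecule's motions into two groups: the modes above 2,500 cm-1 move the first reaction's barrier by -4.7 and the second's by -0.3 kcal/mol: the first reaction's part is the lower by 4.4 kcal/mol; all other modes together move the first's by +0.2 and the second's by -3.3 kcal/mol. For our pair of a hydrogen shift and a ring rearrangement, as in 79 of 100 pairs of this kind, the reaction with a hydrogen among the atoms whose bonds form or break has the lower zero-point step. In the first reaction the bond to hydrogen that is being broken has lost its stiff stretch at the saddle point: that motion has become the way over the barrier; half a quantum of a stretch near 3,000 cm-1, some 4 kcal/mol, is no longer there to be paid.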